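Bonds to make and break, read off the labels in `Fc1c(F)c(F)c([C:2]([CH:6]=[C:10]=[O:1])=[O:8])c(F)c1F.C[CH:4]=[O:5]>>C[C@@H:4]1[O:8][C:2](c2c(F)c(F)c(F)c(F)c2F)=[CH:6][C:10](=[O:1])[O:5]1`. As drawn, from left to right, this step is a [4+2] cycloaddition of an alpha-oxoketene with a carbonyl compound to a 1,3-dioxin-4-one. New on the product side are O8-C4 and C10-O5. No atom pair drawn as bonded on the left comes apart entirely; what goes is one bond out of a double bond. C4-O5 drops to a single bond, O8-C2 drops to a single bond, and C6-C10 drops to a single bond, while C2-C6 rises to a double bond.

Now the molecules. On the left stands the alpha-oxoketene. Its C2 is a ketone carbon, double-bonded to O8 and carrying a pentafluorophenyl ring. C6 carries one hydrogen and links C2 to C10. C10 is the ketene carbon, double-bonded to C6 and to O1, with no substituent of its own. The partner is acetaldehyde: C4 carries a methyl group and one hydrogen and is double-bonded to O5.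

On the right stands a single molecule with one six-membered heterocycle. Its ring atoms, in order, are C4, O8, C2, C6, C10 and O5, and O5 closes back onto C4. C4 is now a saturated carbon with four different groups on it: methyl, hydrogen, O8 and O5. The product is drawn as one stereoisomer at that centre. C10, with O1 and O5 on it, is the carbon of an ester group inside the ring. The alkene in the ring has O8 and the pentafluorophenyl ring on C2 and a hydrogen on C6.

Only the level of the energy changes: the geometries are those of B3LYP-D3(BJ)/def2-SVP; reaction energies are differences between the separate, relaxed molecules of the two sides; the comparison is of electronic energies in the gas phase. The reaction energy of this step is -33.6 kcal/mol at B3LYP-D3(BJ)/def2-SVP, -26.7 kcal/mol at B3LYP-D3(BJ)/def2-TZVP, a shift of +6.9 kcal/mol. For this class (473 counted steps), the shift has a median of +7.6 kcal/mol, eight of ten from +6.4 kcal/mol to +9.2 kcal/mol; among those counted, this step lies inside that span. For a further step in this class, add 7.6 kcal/mol to the value at B3LYP-D3(BJ)/def2-SVP, and the result estimates its reaction energy at B3LYP-D3(BJ)/def2-TZVP, with a margin of 1.6 kcal/mol, that span's farthest reach from its median; it is the shift's spread that the margin measures: how near either level comes to the true value is another matter. Applied to this step, the rule turns -33.6 kcal/mol into -26.0 kcal/mol (plus 7.6 kcal/mol); at B3LYP-D3(BJ)/def2-TZVP the calculation gives -26.7 kcal/mol, 0.7 kcal/mol away, inside the margin.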